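In `CC(=O)OC[CH2:3][C:1](C)(C)[S@@:6](C)=[O:4]>>CC(=O)OC[CH:3]=[C:1](C)C.C[S:6][OH:4]`, H3-O4 has to be made, and H3-C3 and C1-S6 have to be broken. As drawn, from left to right, this step is a sulfoxide syn elimination.

What is the molecule on the left? It is an acetate ester whose alcohol part is a sulfoxide: from the ester oxygen runs a chain of a methylene group, then C3, then C1, and S6 stands on C1 with O4 doubly bonded to it.

What stands on the right? Two molecules. One is an acetate ester with an alkene in its alcohol part, where C3-C1 rises to a double bond. The other is a neutral sulfur molecule: S6 carries a methyl group and is singly bonded to O4, which bears the former H3.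

What sits at the reacting atoms on the left? C3 bears two hydrogens, H3 among them, and the methylene group on the side of the ester oxygen. C1 bears two methyl groups. S6 bears a methyl group and is a stereocentre as drawn.

What sits at them on the right? C3 bears a single hydrogen, and C1 none.

All energies are electronic energies in the gas phase; a reaction energy is the difference between the separate, relaxed molecules of the two sides; the geometries come from B3LYP-D3(BJ)/def2-SVP and stay the same at both levels. This step's reaction energy is 16.6 kcal/mol at M06-2X/def2-TZVP and 18.1 kcal/mol at ωB97M-V/def2-TZVP; the shift is +1.5 kcal/mol. Among the 121 steps counted for this class, the shift has its median at +1.9 kcal/mol; +1.5 kcal/mol to +2.4 kcal/mol holds eight of ten; this step, not one of those counted, lies at the lower end of that span. With a further step of this class in hand, the class's rule gives that step's reaction energy at ωB97M-V/def2-TZVP as the one at M06-2X/def2-TZVP plus 1.9 kcal/mol, allowing 0.5 kcal/mol, that span's farthest reach from its median; such a margin covers the move from one level to the other and says nothing of the error left at the second. On this step: 16.6 kcal/mol plus 1.9 kcal/mol gives 18.5 kcal/mol, where ωB97M-V/def2-TZVP gives 18.1 kcal/mol; the difference, 0.4 kcal/mol, is inside the margin; taken over unchanged, the value at M06-2X/def2-TZVP would lie 1.5 kcal/mol from the one at ωB97M-V/def2-TZVP.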